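In `[CH:5]#[N+:2][S-:7]`, C5 carries one hydrogen and is joined through N2 to S7. In `CS[CH:3]=[CH2:6]`, C3 carries the methylthio group and C6 is a methylene end. The reaction as drawn is `[CH:5]#[N+:2][S-:7].CS[CH:3]=[CH2:6]>>CS[C@H:3]1[CH:5]=[N:2][S:7][CH2:6]1`: C5-C3 forms and S7-C6 forms.

The second member has a (methoxycarbonyl)methyl group on C5 in place of that hydrogen, as in `COC(=O)CC#[N+][S-]`, and its alkene partner is the same. The change sits directly on an atom that gains a bond.

What should this group do to the barrier? From the structures alone one would expect the hydrogen member to have the lower barrier. The forecaster reasoned that the saturated carbon on C5 would be a weak donor and would slightly disfavour the substituted member. It reasoned that the ester one bond further away would pull electron density back and partly cancel this. The forecaster expected the methylene-ester arm on C5 to be pushed against the methylthio group on C3 in the forming bond region. It expected the substituted member to lose conformational freedom on binding as well. The forecaster concluded that the gap between the members would be softened by the ester's pull.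

Unless something else is named, an energy here is an electronic energy at ωB97M-V/def2-TZVP on geometries from B3LYP-D3(BJ)/def2-SVP in the gas phase, and a barrier is counted from the separated molecules. The blind forecast that the hydrogen member would have the lower barrier does not hold: the barrier in electronic energy above the separated molecules at ωB97M-V/def2-TZVP//B3LYP-D3(BJ)/def2-SVP in the gas phase for the hydrogen member, 10.7 kcal/mol, is higher than that for the (methoxycarbonyl)methyl member, 9.2 kcal/mol. On the size of the gap, the blind forecast of 1.5 kcal/mol for the gap by which the hydrogen member would lie below the other, both barriers taken in electronic energy above the separated molecules at ωB97M-V/def2-TZVP//B3LYP-D3(BJ)/def2-SVP in the gas phase, came out 3.0 kcal/mol too large. From one member to the other, the barrier in electronic energy above the separated molecules at ωB97M-V/def2-TZVP//B3LYP-D3(BJ)/def2-SVP in the gas phase of the (methoxycarbonyl)methyl member lies 1.5 kcal/mol below that of the hydrogen member.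

Where on the path do the two transition states stand? The bond orders are of Wiberg's kind, in the IAO basis and the charges are IAO charges, at B3LYP-D3(BJ)/def2-SVP. In the calculation, the transition state is early in both members.

How do the two forming bonds compare within each member? At the transition state of the hydrogen member, C5-C3 and S7-C6 are about equally far along, and at the transition state of the (methoxycarbonyl)methyl member, S7-C6 and C5-C3 are about equally far along.

The atom that carries the change is C5. In the computed structures, the charge on C5 at the transition state of the hydrogen member, -0.04 e, is more negative than that at the transition state of the (methoxycarbonyl)methyl member, 0.12 e. For the other reacting atoms and the bonds, the two members are about the same in the mean share of their change in bond order that the two forming bonds have made, the charge on S7, the charge on C3, the charge on C6 and the synchronicity, all at the transition state.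

Where does the step end? On the product side, the reaction energy in electronic energy between the separate, relaxed molecules of the two sides at ωB97M-V/def2-TZVP//B3LYP-D3(BJ)/def2-SVP in the gas phase for the hydrogen member, -52.3 kcal/mol, is higher than that for the (methoxycarbonyl)methyl member, -54.7 kcal/mol.

Finally, the barrier in electronic energy above the separated molecules at B3LYP-D3(BJ)/def2-SVP in the gas phase for the (methoxycarbonyl)methyl member, 3.4 kcal/mol, is lower than that for the hydrogen member, 5.9 kcal/mol.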